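As drawn in `OC[C@@H]1[C@H](C[C@@H](O1)n1c([nH]c(c(c1)[C@@H](c1c(OC[CH:1]=[CH2:2])[c:9]c(n(C)c1=O)C)c1c(O)cc(C)n(c1=O)C)=O)=O)O>>[CH:1]1COc2[c:9](c(C)n(c(c2[C@H](c2cn(c(=O)[nH]c2=O)[C@H]2C[C@H](O)[C@@H](CO)O2)c2c(O)cc(C)n(c2=O)C)=O)C)[CH2:2]1`, C9 is a radical ring carbon, flanked by the ring carbon that bears the allyloxy oxygen and the ring carbon that bears a methyl group. C2 is the terminal methylene of the allyl group and carries two hydrogens, and its neighbour C1 is bonded to the methylene on the ether oxygen. One bond forms, C2-C9, and C2-C1 drops to a single bond, which leaves the radical on C1 in the new ring. The step is an attack of an aryl radical on an allyl group that makes a six-membered ring.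

The forecaster reasoned that the radical at C9 should be very reactive because its unpaired electron occupies an orbital with high s character. It expected attack at C2 to be easy because C2 carries only hydrogens. It thought the short tether would add a cost because the three-atom link would have to twist the allyl group. The forecaster reasoned that exchanging the pi bond for a strong sigma bond would give a long forming bond at the transition state, and it thought the ring constraint would pull the atoms slightly closer than in an open addition.

The optimised transition state has a C2-C9 separation of 2.36 Å at the transition state. The guess of 2.30 Å for C2-C9 was 0.06 Å too short. For the other bond, the computation returns C2-C1 measuring 1.33 Å at the reactant end and C2-C1 at 1.35 Å in the transition state.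

Both energies and geometries come from a neural network potential, OrbMol v2. Here the measure is gas-phase electronic energy, from the minimum on the reactant side. This step has a 3.6 kcal/mol barrier. The blind guess of 8.0 kcal/mol for the barrier ended up 4.4 kcal/mol too high. The path began from a single starting conformer.

The product shows C2-C9 of length 1.52 Å at the product end, beside C2-C1 of length 1.48 Å in the path's last minimum. The energy balance of the ring closure is a -41.1 kcal/mol reaction energy between the minima at either end. The potential was fitted to ωB97M-V/def2-TZVPD.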